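Notes on one step, for later: `C=C[N:2]=[N+:5]=[N-:8].FC(F)(F)C[C:3]#[CH:9]>>C=C[n:2]1[n:5][n:8][cH:9][c:3]1CC(F)(F)F`.

The forecaster reasoned from the bare structures that this pair lacked strong push-pull polarisation. As drawn, from left to right, this step is a 1,3-dipolar cycloaddition of an azide to an alkyne. Partner A is `C=C[N:2]=[N+:5]=[N-:8]`, which bears N2, N5 and N8, and partner B is `[CH:9]#[C:3]CC(F)(F)F`, which bears C3 and C9.

Reading the drawing, N2 carries the vinyl group and C3 carries the trifluoroethyl group, while C9 is the terminal alkyne carbon with its hydrogen. Two bonds form, N2-C3 and N8-C9. N5 is the central nitrogen of the azide chain. The product `C=Cn1nncc1CC(F)(F)F` holds a five-membered ring of three nitrogens and two carbons, with the vinyl group and the trifluoroethyl group on neighbouring ring atoms.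

The forecaster thought the vinyl group would spread the azide's electrons somewhat. It thought the trifluoroethyl group would draw electrons from the alkyne. The forecaster judged that neither effect would polarise the pair strongly. The forecaster inferred its number for the barrier from that reasoning, expecting a thermal climb with no help from a polarised pair.

The forecaster reasoned that the vinyl and trifluoroethyl groups would get in each other's way at N2-C3. N8-C9 was expected to be the tighter contact, at the terminal carbon with nothing attached but hydrogen. It guessed each distance from the span that a forming carbon-nitrogen bond should cover at a saddle point of this sort.

The forecaster argued that forming the ring should be strongly exothermic. It reasoned that the saddle point would then come well before the product geometry, with only slight bending of azide and alkyne. The forecaster concluded that the transition state would be early.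

Now to the calculation, and the energy question comes first. Unless something else is named, barriers are counted from the separated molecules and given in electronic energy, in the gas phase, at ωB97M-V/def2-TZVP//B3LYP-D3(BJ)/def2-SVP. Going through the methods tried, the barrier in electronic energy above the separated molecules in the gas phase, always with the saddle point and the minima on both sides as optimised at B3LYP-D3(BJ)/def2-SVP, comes to 13.9 kcal/mol at B3LYP-D3(BJ)/def2-SVP, 12.7 kcal/mol at B3LYP-D3(BJ)/6-31G(d), 20.3 kcal/mol at M06-2X/6-311+G(d,p), 21.9 kcal/mol at ωB97X-D/def2-TZVP and 20.2 kcal/mol at ωB97M-V/def2-TZVP. The blind forecast of 24.0 kcal/mol for the barrier in electronic energy above the separated molecules at ωB97M-V/def2-TZVP//B3LYP-D3(BJ)/def2-SVP in the gas phase came out 3.8 kcal/mol too high. Over the whole step there is a reaction energy that comes to -71.7 kcal/mol between the separate, relaxed molecules of the two sides, in electronic energy at ωB97M-V/def2-TZVP//B3LYP-D3(BJ)/def2-SVP in the gas phase.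

Distortion comes next: the electronic distortion energy of partner A at B3LYP-D3(BJ)/def2-SVP in the gas phase, 18.9 kcal/mol, is larger than that of partner B, 7.8 kcal/mol. Against that stands an electronic interaction energy of -12.7 kcal/mol between the two distorted partners at the transition state at B3LYP-D3(BJ)/def2-SVP in the gas phase. On the orbital side, the gap from the HOMO of partner A to the LUMO of partner B at B3LYP-D3(BJ)/def2-SVP, 7.1 eV, is larger than the gap from the HOMO of partner B to the LUMO of partner A at B3LYP-D3(BJ)/def2-SVP, 6.8 eV.

Now the geometry of the forming bonds. The optimised structure has N2-C3 measuring 2.22 Å at the transition state. The forecast of 2.30 Å for N2-C3 came out 0.08 Å too long, which counts as a hit. The other forming bond comes with N8-C9 measuring 2.12 Å. The forecast of 2.15 Å for N8-C9 came out 0.03 Å too long, which counts as a hit. For scale, the path finishes with N2-C3 measuring 1.37 Å at the product end of the path and N8-C9 measuring 1.36 Å.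

Turning to the path itself, along the path the bonds change in one stage. How far have the bonds come? Bond orders are Wiberg bond orders in the IAO basis and charges are IAO charges, at B3LYP-D3(BJ)/def2-SVP. The calculation has an N2-C3 bond order of 0.25 at the transition state and an N8-C9 bond order of 0.33. The azide and alkyne bonds come in with an N5-N8 bond order of 2.12 and a C3-C9 bond order of 2.54. At the transition state, N8-C9 and N2-C3 are about equally far along, with a synchronicity of 0.92 at the transition state. N2-C3 has covered 21% of the way to its product bond order at the transition state, and N8-C9 has covered 24% of the way to its product bond order. On average the two forming bonds stand at 23% of their change in bond order.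

Last, the position of the saddle point on the path: the blind forecast that the transition state would be early holds: this is an early transition state.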